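`FC(F)(F)[C:2](=[CH2:8])[CH-:7][N+:3]#[C:9]c1cccnc1`

Start with what sits where. C2 carries the trifluoromethyl group and the methylene end, C8, and its third neighbour is C7, which bears the formal negative charge. C7 is bonded to N3, the formally positive atom, and N3 is triple-bonded to C9, which carries a pyridine ring.

The reaction as drawn is `FC(F)(F)[C:2](=[CH2:8])[CH-:7][N+:3]#[C:9]c1cccnc1>>FC(F)(F)[C:2]1=[CH:7][N:3]=[C:9](c2cccnc2)[CH2:8]1`.

The step drawn here, read from left to right, is a 1,5-electrocyclisation of a C-vinyl nitrile ylide.

The new bond is C9-C8: C9-C8 forms. In the drawing, C2-C8 drops to a single bond, N3-C9 drops to a double bond and C7-C2 rises to a double bond. The product has a five-membered ring with one nitrogen in it.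

A chemist planning this step wants one figure for the barrier. What is that figure, and what becomes of it when the kind of energy, the method or the solvent changes?

One convention comes ahead of any number: unless something else is named, an energy here is an electronic energy at ωB97M-V/def2-TZVP on geometries from B3LYP-D3(BJ)/def2-SVP in the gas phase and a barrier is counted from the reactant at its lowest located minimum. For this ring closure, the calculation gives a barrier of 9.7 kcal/mol in electronic energy above the reactant at its lowest located minimum at ωB97M-V/def2-TZVP//B3LYP-D3(BJ)/def2-SVP in the gas phase.

Now go through the kinds of energy, one at a time. Counting zero-point energy gives a barrier of 9.4 kcal/mol in electronic energy with zero-point energy above the reactant at its lowest located minimum at ωB97M-V/def2-TZVP//B3LYP-D3(BJ)/def2-SVP in the gas phase. The enthalpy of activation is the heat a molecule must take up to go from the reactant to the saddle point, with its vibrations and thermal motion counted in. For this closure, the calculation finds a barrier of 8.8 kcal/mol in enthalpy above the reactant at its lowest located minimum at ωB97M-V/def2-TZVP//B3LYP-D3(BJ)/def2-SVP in the gas phase. Free energy comes next, with a barrier of 10.8 kcal/mol in free energy (harmonic, 1 atm) above the reactant at its lowest located minimum at ωB97M-V/def2-TZVP//B3LYP-D3(BJ)/def2-SVP in the gas phase. A separate treatment of the low modes gives a barrier of 10.3 kcal/mol in free energy (low modes after Grimme, 1 atm) above the reactant at its lowest located minimum at ωB97M-V/def2-TZVP//B3LYP-D3(BJ)/def2-SVP in the gas phase. The standard state is the last thing to change, and the harmonic treatment then stands at a barrier of 10.8 kcal/mol in free energy (harmonic, 1 M) above the reactant at its lowest located minimum at ωB97M-V/def2-TZVP//B3LYP-D3(BJ)/def2-SVP in the gas phase. With the low modes handled as before, the closure has a barrier of 10.3 kcal/mol in free energy (low modes after Grimme, 1 M) above the reactant at its lowest located minimum at ωB97M-V/def2-TZVP//B3LYP-D3(BJ)/def2-SVP in the gas phase.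

Back to electronic energy, with other methods on unchanged structures. Keeping the structures of the saddle point and of the minima on both sides as B3LYP-D3(BJ)/def2-SVP gave them, the barrier in electronic energy above the reactant at its lowest located minimum in the gas phase is 11.9 kcal/mol at B3LYP-D3(BJ)/def2-SVP, 11.9 kcal/mol at B3LYP/6-31G(d), 11.8 kcal/mol at M06-2X/6-31G(d), 11.9 kcal/mol at ωB97X-D/def2-SVP and 9.7 kcal/mol at ωB97M-V/def2-TZVP.

Now take the methods one by one against the method that produced the geometries. From B3LYP-D3(BJ)/def2-SVP to B3LYP/6-31G(d)//B3LYP-D3(BJ)/def2-SVP the barrier, counted from the reactant at its lowest located minimum, moves by 0.0 kcal/mol: the two values count as about the same; both barriers are in electronic energy in the gas phase. Next, with B3LYP-D3(BJ)/def2-SVP as the reference, M06-2X/6-31G(d)//B3LYP-D3(BJ)/def2-SVP moves the barrier, counted from the reactant at its lowest located minimum, by no more than 0.1 kcal/mol, in electronic energy in the gas phase: the two values count as about the same. Then, from B3LYP-D3(BJ)/def2-SVP to ωB97X-D/def2-SVP//B3LYP-D3(BJ)/def2-SVP the barrier, counted from the reactant at its lowest located minimum, moves by 0.0 kcal/mol: the two values count as about the same; both barriers are in electronic energy in the gas phase.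

Solvent comes last. At B3LYP-D3(BJ)/def2-SVP, in electronic energy, a conductor-like polarizable continuum model of acetonitrile in place of the gas phase moves the barrier, counted from the reactant at its lowest located minimum, by 0.2 kcal/mol: the two values count as about the same. At B3LYP-D3(BJ)/def2-SVP, in electronic energy, the SMD (solvation model based on density) continuum model of acetonitrile in place of the gas phase moves the barrier, counted from the reactant at its lowest located minimum, by 0.2 kcal/mol: the two values count as about the same. Turning to the second solvent, at B3LYP-D3(BJ)/def2-SVP, in electronic energy, a conductor-like polarizable continuum model of toluene in place of the gas phase moves the barrier, counted from the reactant at its lowest located minimum, by 0.1 kcal/mol: the two values count as about the same. Then, at B3LYP-D3(BJ)/def2-SVP, in electronic energy, the SMD (solvation model based on density) continuum model of toluene in place of the gas phase moves the barrier, counted from the reactant at its lowest located minimum, by 0.4 kcal/mol: the two values count as about the same.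

Where does the closure lead? The step ends in a -44.6 kcal/mol reaction energy in electronic energy between the minima at the two ends of the path at B3LYP-D3(BJ)/def2-SVP in the gas phase. The closure also shows a -52.2 kcal/mol reaction energy in electronic energy between the minima at the two ends of the path at ωB97M-V/def2-TZVP//B3LYP-D3(BJ)/def2-SVP in the gas phase.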